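`FC(F)(F)C(F)(F)[c:2]1[cH:1][cH:6][cH:5][c:7]([O:3][CH2:8][CH:11]=[CH2:12])[cH:10]1`

C10-C12 has to be made and O3-C8 has to be broken in this step: `FC(F)(F)C(F)(F)[c:2]1[cH:1][cH:6][cH:5][c:7]([O:3][CH2:8][CH:11]=[CH2:12])[cH:10]1>>FC(F)(F)C(F)(F)[C:2]1=[CH:1][CH:6]=[CH:5][C:7](=[O:3])[C@@H:10]1[CH2:12][CH:11]=[CH2:8]`. As drawn, from left to right, this step is a Claisen-type [3,3]-sigmatropic rearrangement of an allyl vinyl or allyl aryl ether, sulfide or amine.

The starting molecule is a benzene ring carrying two groups. C7 bears the oxygen O3, and O3 bears an allyl chain: C8 is the methylene carbon bound to O3, C11 is the middle carbon, and C12 is the terminal methylene carbon, joined to C11 by a double bond. C2 bears a pentafluoroethyl group. C10, the ring carbon that receives the new bond, stands between C7 and C2 and carries one hydrogen. The six reacting atoms, C7, O3, C8, C11, C12 and C10, make up a ring at the saddle point, and its shape there is a chair.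

What is new in the product is a cyclohexadienone ring and a relocated allyl chain. C7-O3 rises to a double bond, giving the ketone. C1-C2 and C5-C6 rise to double bonds, while C10-C7, C2-C10, C7-C5 and C6-C1 each drop to a single bond. C10 is now a stereocentre bearing a hydrogen and the allyl chain through C12. In that chain C8-C11 rises to a double bond and C11-C12 drops to a single bond, which leaves C8 as the terminal methylene carbon.

The two barriers are taken from the reactant at its lowest located minimum; one level serves throughout, B3LYP-D3(BJ)/def2-SVP in the gas phase, for geometries and harmonic frequencies too; in this class one molecule passes through the saddle point. Vibrations keep half a quantum each even at absolute zero: the zero-point energy; its change on the way to the saddle point goes into the barrier. -1.4 kcal/mol: that is the correction of this step, whose barrier is 33.4 kcal/mol in electronic energy and 32.0 kcal/mol with zero-point energy. In the 2,211 steps counted for this class the median correction is -1.4 kcal/mol, four in five from -1.8 kcal/mol to -0.9 kcal/mol; this step's correction lies inside that range. The rule to carry over: electronic barrier less 1.4 kcal/mol gives the barrier with zero-point energy, within 0.5 kcal/mol for at least four in five counted steps. For this step the median correction gives 32.0 kcal/mol, the computed barrier 32.0 kcal/mol: a gap of 0.0 kcal/mol, inside the margin.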